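A: The forecaster thought of a skeletal migration on seeing `C[C:6](C)=[CH:3][CH:4](O)[C:8](N)=O>>C[C:6](C)([C:8](N)=O)/[CH:3]=[CH:4]/O`.

B: Read the drawing for me. What moves?

A: On the left, C8, the carboxamide carbon, sits on C4, which also bears the hydroxyl group. C6 carries two methyl groups and a double bond to C3. On the right, C8 sits on C6 and the hydroxyl group stands on a doubly bonded C4. So C4-C8 breaks and C8-C6 forms, while C4-C3 rises to a double bond and C6-C3 drops to a single bond.

B: What did the forecaster make of the cost?

A: The forecaster pictured C8 bridging both ends of the allyl unit through two long, weak partial bonds. It reasoned that the migrating carbon would have to interact with two centres through poorly overlapping orbitals, and it judged such a step to be intrinsically costly.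

B: Would the substituents soften that?

A: The forecaster thought the hydroxyl group would stabilise positive character at C4 as C4-C8 stretched. It expected the amide carbonyl on C8 to carry negative or radical character, which should bring the cost below that of a bare hydrocarbon shift.

B: And the position of the transition state?

A: The forecaster reasoned that trading a saturated alcohol for an enol would make the step somewhat uphill, and it concluded that the transition state would be central. It also guessed a barrier and a length for each of C4-C8 and C8-C6.

B: Geometry next. What does the saddle point look like?

A: The reacting atoms form a ring of four atoms there, and the vibrational analysis gives a single imaginary frequency of 679i cm-1.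

B: Take the breaking bond.

A: The optimised structures have C4-C8 at 1.55 Å at the reactant end of the path and C4-C8 at 2.28 Å at the transition state. The forecast of 2.15 Å for C4-C8 is 0.13 Å shorter than the calculated value and counts as a hit.

B: And the bond to C6?

A: The path ends with C8-C6 at 1.55 Å at the product end of the path, and the computed transition state has C8-C6 at 2.36 Å at the transition state. For this bond, the forecast of 2.30 Å for C8-C6 is 0.06 Å shorter than the calculated value and counts as a hit. Side by side, C8-C6 at the transition state, 2.36 Å, is longer than C4-C8, 2.28 Å.

B: How far have the bonds come in terms of bonding?

A: Here charges are IAO charges and bond orders are Wiberg bond orders in the IAO basis, at B3LYP-D3(BJ)/def2-SVP. The transition state has C4-C8 with a bond order of 0.36 at the transition state and C8-C6 with a bond order of 0.28. Along the chain of C6, C3 and C4, the calculation has C4-C3 with a bond order of 1.36 and C6-C3 with a bond order of 1.47.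

B: Expressed as progress?

A: C4-C8 has covered 62% of the way to its product bond order, and C8-C6 has covered 29% of the way to its product bond order. At the transition state, C8-C6 is less advanced than C4-C8. On average the two forming and breaking bonds stand at 45% of their change in bond order at the transition state.

B: What does the imaginary mode do?

A: C4-C8 makes up 52% of the stretching of the two forming and breaking bonds in the imaginary mode, and C8-C6 makes up 48% of the stretching of the two forming and breaking bonds in the imaginary mode. As to the place of the saddle point along the path, the blind forecast that the transition state would be central holds: the saddle point is central. The path has a single stage.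

B: That leaves the energies. How high is the climb?

A: For what comes now, energies are given in electronic energy at ωB97M-V/def2-TZVP//B3LYP-D3(BJ)/def2-SVP in the gas phase, unless something else is named, and a barrier is counted from the minimum at the reactant end of the path. The step comes out with a reaction energy of 3.1 kcal/mol in electronic energy between the minima at the two ends of the path at ωB97M-V/def2-TZVP//B3LYP-D3(BJ)/def2-SVP in the gas phase. In the calculation, the barrier in electronic energy above the minimum at the reactant end of the path in the gas phase, always with the saddle point and the minima on both sides as optimised at B3LYP-D3(BJ)/def2-SVP, comes to 87.8 kcal/mol at B3LYP-D3(BJ)/def2-SVP, 92.8 kcal/mol at M06-2X/def2-TZVP and 92.5 kcal/mol at ωB97M-V/def2-TZVP. The blind forecast of 51.0 kcal/mol for the barrier in electronic energy above the minimum at the reactant end of the path at ωB97M-V/def2-TZVP//B3LYP-D3(BJ)/def2-SVP in the gas phase lies 41.5 kcal/mol under the calculated value.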